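I start with what is drawn. My reactant is `CC(=O)O[C:7]([CH2:5][O:9][CH:4]=[CH2:2])=[CH2:1]`. The ester group hangs through its oxygen on C7. C7 carries a double bond to the methylene end C1 and a single bond to C5. C5 is a methylene joined to O9. O9 is joined to C4, and C4 carries a double bond to the methylene end C2. C1 and C2 bear no group at all. What does the ester group touch? It stands on C7, the middle carbon of the unit C1, C7, C5. Its own atoms take no part in the bonds that change.

Now I count along the chain: C1, C7, C5, O9, C4, C2. That is six atoms, and bringing C2 to C1 closes a ring of six. I commit to the bond changes. C2-C1 forms. O9-C5 breaks. C4-O9 rises to a double bond, and C5-C7 rises to a double bond. C2-C4 drops to a single bond, and C7-C1 drops to a single bond. The whole change is `CC(=O)O[C:7]([CH2:5][O:9][CH:4]=[CH2:2])=[CH2:1]>>CC(=O)O[C:7](=[CH2:5])[CH2:1][CH2:2][CH:4]=[O:9]`. C4 ends as an aldehyde carbon with O9 as its oxygen. C7 keeps the ester group and now carries a double bond to C5.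

Where is the fork? The bonds give me none. Both paths make and break the same bonds and reach the same product, `C=C(CCC=O)OC(C)=O`. They go by two names: chair and boat.

What would one expect from the structures? The forecaster reasoned that a group on the central carbon C7 would create no eclipsing across the ring of the kind that punishes a boat. It reasoned that the boat should then suffer mainly from the eclipsing of its own ring bonds and from poorer orbital alignment. The forecaster assumed that the bare termini C1 and C2 would add nothing in either shape. The forecaster judged that the ester group would stabilise both transition states alike, since it would sit on the same central carbon in both. The forecaster expected that the chair path would have the lower barrier. The forecaster thought that the gap would stay near the intrinsic margin of the bare parent, and that the ester group would neither enlarge nor erase it.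

For the energies, the level is ωB97M-V/def2-TZVP//B3LYP-D3(BJ)/def2-SVP in the gas phase and the energies are given in electronic energy, unless something else is named; a barrier is counted from the reactant at its lowest located minimum. Now the two barriers: the blind forecast that the chair path would have the lower barrier holds: the barrier in electronic energy above the reactant at its lowest located minimum at ωB97M-V/def2-TZVP//B3LYP-D3(BJ)/def2-SVP in the gas phase on the boat path, 37.9 kcal/mol, is higher than that on the chair path, 35.0 kcal/mol. The blind forecast of 4.0 kcal/mol for the gap by which the chair path would lie below the other, both barriers taken in electronic energy above the reactant at its lowest located minimum at ωB97M-V/def2-TZVP//B3LYP-D3(BJ)/def2-SVP in the gas phase, came out 1.1 kcal/mol too large, which counts as a hit.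

In the calculation, the barrier in electronic energy above the reactant at its lowest located minimum at ωB97M-V/def2-TZVP//B3LYP-D3(BJ)/def2-SVP in the gas phase of the chair path lies 2.9 kcal/mol below that of the boat path, and the chair path is favoured over the boat path, of the paths computed. Do the two paths part at the product side? The reaction energy in electronic energy between the separate, relaxed molecules of the two sides at ωB97M-V/def2-TZVP//B3LYP-D3(BJ)/def2-SVP in the gas phase on the boat path, -18.2 kcal/mol, and that on the chair path, -18.2 kcal/mol, are about the same.

I go to the transition states next. By bond order is meant the Wiberg bond order in the IAO basis, at B3LYP-D3(BJ)/def2-SVP. I measure the chair path: it has 2.31 Å for C2-C1 and 1.90 Å for O9-C5 at the chair transition state. At the chair transition state, C2-C1 is less advanced than O9-C5. Now I measure the boat path: it has 2.37 Å for C2-C1 and 1.93 Å for O9-C5 at the boat transition state. O9-C5 is further along than C2-C1 at the boat transition state. And where along the path do these saddle points stand? The transition state is central in both paths. The two paths are about the same in the O9-C5 distance, the share of its change in bond order that C2-C1 has made and the share of its change in bond order that O9-C5 has made, all at the transition state. One distance remains to set side by side: C2-C1 at the chair transition state, 2.31 Å, is shorter than that bond at the boat transition state, 2.37 Å.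

I take one last look at the barriers. The barrier in electronic energy above the reactant at its lowest located minimum at B3LYP-D3(BJ)/def2-SVP in the gas phase on the boat path, 32.1 kcal/mol, is higher than that on the chair path, 29.5 kcal/mol.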